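On the left of `C[C:5](N[N:4](C)[CH:1]=O)=[O:8]>>C[C:5]1([O:8][CH:1]=O)N[N:4]1C`, N4 carries a methyl group and the formyl carbon C1, which bears one hydrogen and a double bond to its own oxygen. The remaining neighbour of N4 is a nitrogen with one hydrogen, and that nitrogen carries the acetyl carbon C5, with its methyl group and its double bond to O8. The reactant is thus a hydrazine with a formyl group on one nitrogen and an acetyl group on the other. The steps of its class are taken from two public data sets and computed anew: those in which the same pattern of bonds between the same elements forms, breaks and changes in order.

Which atoms react, and how are they linked as drawn? They are N4, C1, O8 and C5. N4 is bonded to C1, and C5 is bonded to O8. One nitrogen stands between N4 and C5, and it is not among the reacting atoms. C1 and O8 belong to separate groups and share no bond.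

Which bonds change? N4-C1 breaks, and the formyl group is lost from N4. C1-O8 forms, and N4-C5 forms. C5-O8 drops to a single bond. At the saddle point the reacting atoms form a ring of four atoms. The double bond between C1 and its own oxygen is drawn on both sides.

What is new in the product? It holds a three-membered ring of two nitrogens and one carbon, a diaziridine. The ring carbon C5 bears the methyl group and O8, and O8 bears the formyl group, which makes a formate ester.

Geometries from B3LYP-D3(BJ)/def2-SVP; on them electronic energies in the gas phase, barriers from the minimum at the reactant end of the path. 65.3 kcal/mol at M06-2X/def2-TZVP, 65.4 kcal/mol at ωB97M-V/def2-TZVP: this step's barrier moves by +0.1 kcal/mol between the two. The 96 steps of its class computed alike show -0.6 kcal/mol in the median for that change, eight of ten between -2.4 kcal/mol and +0.5 kcal/mol: this step lies inside that span. What to allow for on a next step of this class computed alike: 1.8 kcal/mol around the barrier at M06-2X/def2-TZVP with the class's median added, as in eight of ten or more of these steps. On this step itself 65.3 kcal/mol with the median added gives 64.7 kcal/mol, 0.7 kcal/mol from the 65.4 kcal/mol at ωB97M-V/def2-TZVP: within that allowance; without the median added the miss is 0.1 kcal/mol; this step is one of the 96 steps counted.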